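Which bonds change in `CCC[C:8]1=[CH:6]CCC[C@H:2]1[N:4]=[N+:5]=[N-:9]>>CCC[C:8]1=[CH:2]CCC[C@@H:6]1[N:9]=[N+:5]=[N-:4]`, and what barrier does each of several levels of theory give for its saddle point?

N9-C6 forms and N4-C2 breaks. The drawing shows the rest. Each side holds a six-membered carbon ring with a propyl chain on C8. On the left, C2 carries the azide group through N4, N5 is the central nitrogen with the positive formal charge, and N9 is the terminal nitrogen with the negative one. C2 is bonded to C8, and C8 is double-bonded to C6, which bears one hydrogen. On the right, C6 carries the azide group through N9, and N4 is now the terminal nitrogen with the negative formal charge. N5 remains the central nitrogen. C2-C8 rises to a double bond and C8-C6 drops to a single bond. As drawn, from left to right, this step is a [3,3]-sigmatropic shift of an allylic azide (Winstein rearrangement). The two sides of this step are mirror images of one molecule, which a drawing without stereo marks does not show: the step is degenerate.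

The saddle point and the minima on both sides were optimised at B3LYP-D3(BJ)/def2-SVP, in the gas phase. Each other level taken up below is a single point on those geometries. How high is the barrier on the starting level? What does each further level give, and how far does its barrier stand from that starting number?

Barriers are counted from the reactant at its lowest located minimum; unless something else is named they are given in electronic energy, in the gas phase, at B3LYP-D3(BJ)/def2-SVP. The calculation finds a barrier in electronic energy above the reactant at its lowest located minimum at B3LYP-D3(BJ)/def2-SVP in the gas phase that comes to 23.3 kcal/mol. For the change from left to right, the same level yields a reaction energy in electronic energy between the separate, relaxed molecules of the two sides at B3LYP-D3(BJ)/def2-SVP in the gas phase that comes to -0.7 kcal/mol.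

The next name to take up is M06-2X/6-31G(d), which brings a new functional and a new basis set. Its single points yield a barrier in electronic energy above the reactant at its lowest located minimum at M06-2X/6-31G(d)//B3LYP-D3(BJ)/def2-SVP in the gas phase that comes to 26.8 kcal/mol. The change from left to right then has a reaction energy in electronic energy between the separate, relaxed molecules of the two sides at M06-2X/6-31G(d)//B3LYP-D3(BJ)/def2-SVP in the gas phase that comes to -0.1 kcal/mol. Set against B3LYP-D3(BJ)/def2-SVP, M06-2X/6-31G(d)//B3LYP-D3(BJ)/def2-SVP raises the barrier, counted from the reactant at its lowest located minimum, by 3.5 kcal/mol, both in electronic energy in the gas phase.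

What happens when the functional stays and the basis set is exchanged? M06-2X/6-311+G(d,p) is that case. Here the saddle point has a barrier in electronic energy above the reactant at its lowest located minimum at M06-2X/6-311+G(d,p)//B3LYP-D3(BJ)/def2-SVP in the gas phase that comes to 26.8 kcal/mol. The two sides are separated by a reaction energy in electronic energy between the separate, relaxed molecules of the two sides at M06-2X/6-311+G(d,p)//B3LYP-D3(BJ)/def2-SVP in the gas phase that comes to -0.1 kcal/mol. Set against B3LYP-D3(BJ)/def2-SVP, M06-2X/6-311+G(d,p)//B3LYP-D3(BJ)/def2-SVP raises the barrier, counted from the reactant at its lowest located minimum, by 3.5 kcal/mol, both in electronic energy in the gas phase.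

One name remains, ωB97X-D/def2-TZVP, with a functional and a basis set of its own. Its single points place on this step a barrier in electronic energy above the reactant at its lowest located minimum at ωB97X-D/def2-TZVP//B3LYP-D3(BJ)/def2-SVP in the gas phase that comes to 28.0 kcal/mol. The two sides now stand at a reaction energy in electronic energy between the separate, relaxed molecules of the two sides at ωB97X-D/def2-TZVP//B3LYP-D3(BJ)/def2-SVP in the gas phase that comes to -0.5 kcal/mol. Set against B3LYP-D3(BJ)/def2-SVP, ωB97X-D/def2-TZVP//B3LYP-D3(BJ)/def2-SVP raises the barrier, counted from the reactant at its lowest located minimum, by 4.7 kcal/mol, both in electronic energy in the gas phase.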